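One bond to be made and one to be broken stand in `ClC(Cl)(Cl)[C:4](=[NH:9])[O:7][CH2:2]/[CH:6]=[CH:1]/c1ccc(Br)cc1>>ClC(Cl)(Cl)[C:4]([NH:9][C@@H:1](c1ccc(Br)cc1)[CH:6]=[CH2:2])=[O:7]`: N9-C1 is the new one, O7-C2 the one that is lost. The step drawn here, read from left to right, is a [3,3]-sigmatropic rearrangement of an allylic imidate to an amide (the Overman type). On the left stands the imidate. Its carbon C4 carries a trichloromethyl group, a double bond to the nitrogen N9, which bears one hydrogen, and a single bond to O7. The oxygen O7 links C4 to the methylene carbon C2, and C2 is joined to C6. C6 bears one hydrogen and has a double bond to C1. That double bond is drawn trans, with C2 and the aryl group on opposite sides. C1 bears one hydrogen and a benzene ring that has a bromine in the para position. The reactant has no stereocentre as drawn. On the right stands the amide, with C4 as its carbonyl carbon and O7 as its carbonyl oxygen. N9 keeps one hydrogen and links C4 to C1. C1 is a stereocentre in the product, drawn with one configuration, and its four partners are a hydrogen, N9, the bromophenyl ring and C6. C6 and C2 make up a terminal vinyl group, with C2 as a methylene end. In the drawing, C4-O7 rises to a double bond and N9-C4 drops to a single bond. On the carbon side, C2-C6 rises to a double bond and C6-C1 drops to a single bond. Electronic energies in the gas phase are used throughout; the geometries come from B3LYP-D3(BJ)/def2-SVP and stay the same at both levels; a reaction energy is the difference between the reactant and the product, each at its lowest located minimum. From B3LYP-D3(BJ)/def2-SVP to B3LYP-D3(BJ)/def2-TZVP this step's reaction energy goes from -15.5 kcal/mol to -13.9 kcal/mol, a shift of +1.6 kcal/mol. Among the 279 steps counted for this class, the median shift is +1.6 kcal/mol and eight of ten fall between +0.6 kcal/mol and +2.5 kcal/mol; this step, one of those counted, lies inside that span. As to a further step of the class, the estimate of the reaction energy at B3LYP-D3(BJ)/def2-TZVP is the value at B3LYP-D3(BJ)/def2-SVP plus 1.6 kcal/mol, with a margin of 1.0 kcal/mol (how far the span above reaches from its median); what the margin covers is the shift's spread among the counted steps, not the error of either level. On this step -15.5 kcal/mol plus 1.6 kcal/mol gives -13.9 kcal/mol, which is the value computed at B3LYP-D3(BJ)/def2-TZVP to the tenth.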